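How far along its path does the saddle point lie when a boron group moves from one end of an allyl unit to the other?

Take the step as drawn, `CC(C)(C)/[CH:2]=[CH:5]/[CH2:3][B:1](F)F>>CC(C)(C)[C@H:2]([CH:5]=[CH2:3])[B:1](F)F`, and read off what sits on each reacting atom. Boron B1 carries two fluorine atoms, and its third bond goes to C3. C3 is a methylene carbon with two hydrogens. Next to it stands C5, a carbon with one hydrogen and no further group. C5 is joined by the drawn double bond to C2, which bears one hydrogen and the tert-butyl group. That double bond is drawn trans, with the tert-butyl group on one side and C3 on the other. The reactant is therefore a chain of three carbons, C3, C5 and C2, with the difluoroboryl group on one end and the tert-butyl group on the other. Nothing in the drawing carries a formal charge.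

As drawn, from left to right, this step is a 1,3-borotropic shift of an allylboron compound.

Now go through the bonds that change. B1-C2 forms and B1-C3 breaks, which makes one new bond and one lost bond to boron. C3-C5 rises to a double bond, and C5-C2 drops to a single bond. The two boron-fluorine bonds, the bonds of the tert-butyl group and the carbon-hydrogen bonds all stay as drawn.

The product, `[CH2:3]=[CH:5][C@H:2]([B:1](F)F)C(C)(C)C`, holds the same atoms in a new order. C3 is now a terminal methylene carbon, still with its two hydrogens, and it is double-bonded to C5. C2 now carries four different groups: a hydrogen, the tert-butyl group, the difluoroboryl group and the vinyl group made of C5 and C3. It is drawn as a stereocentre. The tert-butyl group stays on C2 from start to finish, and the fluorines stay on B1. What travels is the boron, from C3 across to C2, the carbon that holds the tert-butyl group.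

How far a bond has come means the share that it has made of its change in Wiberg bond order between the path's two ends; energies are electronic, at B3LYP-D3(BJ)/def2-SVP, in the gas phase, counted from the minimum at the reactant end of the path. The barrier comes to 31.5 kcal/mol, the reaction energy to +2.8 kcal/mol. At the saddle point B1-C2 measures 1.79 Å (bond order 0.56) and B1-C3 measures 1.86 Å (bond order 0.52). The 135 steps of its class, computed alike, have a median of 54% for how far the two forming and breaking bonds have come at the saddle point, and eight of ten lie between 49% and 59%; here it is 53% on the mean: this step lies inside that span. Cut in two at their median reaction energy, +4.5 kcal/mol, these steps part so: the less uphill half has its saddle points at a median of 52%, the other half at 54%: 2 points apart, the less uphill half the less far along, but step by step the tie is weak (a correlation of +0.49 between reaction energy and progress; under +0.50): in this class the two halves do not part clearly; this step is of the less uphill half. Three classes, computed alike and ordered by their median reaction energies, each with that median and, behind it, the median of how far the bonds have come at its saddle points: 231 steps of the kind a diimide reduction of an alkene: -71.4 kcal/mol, 21%; 54 steps of the kind a transfer of two hydrogens from an amine borane to an imine: -19.8 kcal/mol, 38%; this step's own class, 135 steps: +4.5 kcal/mol, 54%. In this step's class the bonds have come within 5 points of the class's median in eight of ten or more of the steps: so much to allow for on a next step of the class.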